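The forecaster could see the two drawn structures, the list of bonds that change, the method and the word boat for the shape of the transition state. It could see no energy, no length and no bond order. The starting material is `[CH2:6]=[CH:4][CH2:1][O:5][c:3]1cc[cH:7][c:2](C(=O)OC)[cH:11]1`, a benzene ring that carries an allyl ether on C3 and a methyl ester on C2, with the ring carbon C11 between them. The product is `[CH2:1]=[CH:4][CH2:6][C@@H:11]1[C:3](=[O:5])C=C[CH:7]=[C:2]1C(=O)OC`. Reading one drawing against the other, O5-C1 breaks and C11-C6 forms. The allyl chain ends up on C11 by its other end, and O5 becomes the oxygen of a ketone.

The forecaster reasoned that the ring must give up its benzene character in this step, so the barrier should be high for a rearrangement of this kind. It thought that the ester on C2 would take electron density out of the ring and should add something to the barrier. It also expected the boat arrangement to cost extra against a chair. On position, the forecaster reasoned that the transition state would carry a good part of the cost of breaking up the benzene ring. It expected both partial bonds to remain long all the same, and it concluded that the geometry would be central. For the lengths, the forecaster pictured a stretched carbon-oxygen bond and expected the forming carbon-carbon bond to be the longer of the two.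

Now to the optimised saddle point, where six of the labelled atoms make up the ring. Its carbon-carbon contact comes out with C11-C6 at 2.24 Å at the transition state, against C11-C6 at 1.57 Å at the product end of the path. The blind forecast of 2.28 Å for C11-C6 at the transition state was 0.04 Å too long, which counts as a hit. On the ether side the structure starts with O5-C1 at 1.42 Å at the reactant end of the path and reaches O5-C1 at 2.18 Å at the transition state. For this bond, the forecast of 1.97 Å for O5-C1 was 0.21 Å too short.

How far along is each bond? A word on definitions is needed here: the charges are IAO charges and the bond orders are of Wiberg's kind, in the IAO basis, at B3LYP-D3(BJ)/def2-SVP. By that count C11-C6 stands at 37% of its change in bond order at the transition state, while O5-C1 stands at 73% of its change in bond order. The calculation also finds that on average the two forming and breaking bonds stand at 55% of their change in bond order. As to where the saddle point lies, the blind forecast that the transition state would be central holds: the saddle point is central.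

That leaves the height of the climb. The convention for energies: the level is ωB97M-V/def2-TZVP//B3LYP-D3(BJ)/def2-SVP in the gas phase and the energies are given in electronic energy with zero-point energy, unless something else is named; a barrier is counted from the reactant at its lowest located minimum. The path computed for this step runs through the boat saddle point. The choice of functional matters for this number: keeping the structures of the saddle point and of the minima on both sides as B3LYP-D3(BJ)/def2-SVP gave them, the barrier in electronic energy with zero-point energy above the reactant at its lowest located minimum in the gas phase is 34.8 kcal/mol at B3LYP-D3(BJ)/def2-SVP, 32.9 kcal/mol at B3LYP-D3(BJ)/def2-TZVP, 43.3 kcal/mol at M06-2X/def2-TZVP, 40.1 kcal/mol at ωB97X-D/6-311+G(d,p) and 41.9 kcal/mol at ωB97M-V/def2-TZVP. The step itself ends with a reaction energy in electronic energy with zero-point energy between the separate, relaxed molecules of the two sides at ωB97M-V/def2-TZVP//B3LYP-D3(BJ)/def2-SVP in the gas phase that comes to 9.0 kcal/mol. The saddle point stands at a barrier in electronic energy with zero-point energy above the reactant at its lowest located minimum at ωB97M-V/def2-TZVP//B3LYP-D3(BJ)/def2-SVP in the gas phase that comes to 41.9 kcal/mol. The blind forecast of 37.5 kcal/mol for the barrier in electronic energy with zero-point energy above the reactant at its lowest located minimum at ωB97M-V/def2-TZVP//B3LYP-D3(BJ)/def2-SVP in the gas phase was 4.4 kcal/mol too low.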